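`C[CH2:4][CH:5](O)[NH:9][CH:8](C)C`

Three bonds have to be made or broken here, C4-H8, C5-C4 and C8-H8, and the reaction as drawn is `C[CH2:4][CH:5](O)[NH:9][CH:8](C)C>>C[C:8](C)=[NH+:9][CH-:5]O.C[CH3:4]`. What is called its class here: steps of two public data sets, computed anew, whose bonds form, break and change in order between the same elements and in the same pattern as this one's.

What do you start from? You start from one neutral molecule, `C[CH2:4][CH:5](O)[NH:9][CH:8](C)C`, an open chain with a nitrogen, N9, in the middle. On one side of N9 stands C5, which carries a hydroxyl group, one hydrogen and an ethyl group whose methylene carbon is C4. On the other side stands C8, the central carbon of an isopropyl group, which carries two methyl groups and the hydrogen H8. N9 itself bears one hydrogen. So you have oxygen and nitrogen on the same carbon, C5, and that carbon is also the one holding the ethyl group.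

Which bonds change, then? C5-C4 breaks, and the ethyl group comes off C5. C8-H8 breaks, and C8 gives up its hydrogen. C4-H8 forms, and this is where the hydrogen from C8 ends up. Look at where those two carbons stand in the chain: C4 and C8 are linked through C5 and N9, so H8 passes between two carbons that have two atoms between them.

How many molecules come out? Two. One is ethane, `CC`, built from the ethyl group and H8. The other is `C[C:8](C)=[NH+:9][CH-:5]O`. New in it: C8-N9 rises to a double bond, C8 bears its two methyl groups, N9 bears its hydrogen and a formal positive charge, and C5 bears the hydroxyl group, one hydrogen and a formal negative charge.

Geometries from B3LYP-D3(BJ)/def2-SVP; on them electronic energies in the gas phase, barriers from the minimum at the reactant end of the path. 76.0 kcal/mol at B3LYP/def2-SVP, 75.7 kcal/mol at B3LYP-D3(BJ)/def2-SVP: this step's barrier moves by -0.3 kcal/mol between the two. That move has a median of -0.2 kcal/mol in its class (79 steps computed alike) and runs from -0.6 kcal/mol to +0.7 kcal/mol in eight of ten: this step lies inside that span. A small median move, -0.2 kcal/mol: what counts on a next step of this class computed alike is the allowance, 0.9 kcal/mol around the barrier at B3LYP/def2-SVP with the median added: it held in eight of ten or more of these steps. This step's own sum, 75.8 kcal/mol, misses its barrier at B3LYP-D3(BJ)/def2-SVP by 0.1 kcal/mol: within the allowance; taken as it is, the barrier at B3LYP/def2-SVP misses that at B3LYP-D3(BJ)/def2-SVP by 0.3 kcal/mol; this step is one of the 79 steps counted. On the same geometries the more reliable ωB97M-V/def2-TZVP gives this step a barrier of 85.2 kcal/mol.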